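Start with the groups on the reacting atoms, and for that the drawing: `Fc1ccc([C:3]#[N+:9][O-:6])cc1.COC(=O)[C:5]#[C:4]C(F)(F)F>>COC(=O)[c:5]1[o:6][n:9][c:3](-c2ccc(F)cc2)[c:4]1C(F)(F)F`. The step drawn here, read from left to right, is a 1,3-dipolar cycloaddition of a nitrile oxide to an alkyne. On the left, the nitrile oxide `[O-:6][N+:9]#[C:3]c1ccc(F)cc1` carries a benzene ring on C3, with a fluorine para to C3 on that ring. C3 is triple-bonded to N9, which bears the formal plus charge, and N9 is bonded to O6, which bears the formal minus charge. The alkyne `COC(=O)[C:5]#[C:4]C(F)(F)F` has two carbons, C4 and C5, joined by a triple bond. C4 carries a trifluoromethyl group. C5 carries a methyl ester group, attached through the carbonyl carbon of the ester. Neither alkyne carbon has a hydrogen. The right side is one molecule, `COC(=O)[c:5]1[o:6][n:9][c:3](-c2ccc(F)cc2)[c:4]1C(F)(F)F`, an isoxazole: a ring of five atoms running O6, N9, C3, C4, C5 and back to O6. Two bonds are new there. C3-C4 forms between the carbon of the nitrile oxide and the alkyne carbon with the trifluoromethyl group. O6-C5 forms between the oxygen and the alkyne carbon with the ester group. No bond drawn on the left is gone on the right, but two are drawn with a different multiplicity: C3-N9 is triple on the left and double in the ring, and C4-C5 is triple on the left and double in the ring. The formal charges on N9 and O6 have no counterpart on the right, where the whole molecule is drawn neutral. A reaction energy is the difference between the separate, relaxed molecules of the two sides; one set of geometries, optimised at B3LYP-D3(BJ)/def2-SVP, serves both levels; all energies are electronic energies in the gas phase. The reaction energy of this step is -83.9 kcal/mol at B3LYP-D3(BJ)/def2-SVP, -87.8 kcal/mol at ωB97M-V/def2-TZVP; the shift is -3.9 kcal/mol. For this class (231 counted steps), the median shift is -3.5 kcal/mol and eight of ten fall between -4.5 kcal/mol and -2.6 kcal/mol; among those counted, this step lies inside that span. On a further step of the class, its reaction energy at B3LYP-D3(BJ)/def2-SVP less 3.5 kcal/mol stands for the one at ωB97M-V/def2-TZVP, allowing 1.0 kcal/mol, as far as that span reaches from the median; the margin tells how well the one level can stand in for the other in this class, not how accurate either is. Worked on this step, -83.9 kcal/mol less 3.5 kcal/mol makes -87.4 kcal/mol; the value computed at ωB97M-V/def2-TZVP is -87.8 kcal/mol, a gap of 0.4 kcal/mol, inside the margin.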